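`COC(OC)[C@H](C)[c:5]1[n:1][s:8][c:2](=O)[o:9]1>>COC(OC)[C@H](C)[C:5]#[N+:1][S-:8].O=[C:2]=[O:9]`

`COC(=O)[C@@H](C)[c:5]1[n:1][s:8][c:2](=O)[o:9]1>>COC(=O)[C@@H](C)[C:5]#[N+:1][S-:8].O=[C:2]=[O:9]`

The two reactions drawn here belong to one class: read from left to right, each is a loss of carbon dioxide from a 1,3,4-oxathiazol-2-one to a nitrile sulfide.

The dimethoxymethyl member and the methoxycarbonyl member share one five-membered ring, which runs through C5, N1, S8, C2 and O9 and closes back on C5, with an unlabelled exocyclic oxygen doubly bonded to C2. In each molecule C5 carries a side-chain carbon bearing a methyl group and a hydrogen. Two ring bonds break in both reactions, C5-O9 and S8-C2, and no new bond forms between separate atoms. C5-N1 becomes the triple bond of the open product, and C2-O9 rises to a double bond. N1 stays bonded to S8. One product is carbon dioxide, made up of C2, O9 and the exocyclic oxygen. The other keeps the side chain and the open chain of C5, N1 and S8, drawn with a positive charge on N1 and a negative charge on S8. The one change lies on the side-chain carbon: its remaining substituent is a dimethoxymethyl group, a carbon with two methoxy groups, in one member and a methoxycarbonyl group, an ester, in the other. That carbon is bonded to C5, which places the changed group two bonds from C5, beyond the atom next to the ring.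

The two barriers have the same kind of zero: the reactant at its lowest located minimum; gaps of 1.0 kcal/mol or less are left uncalled; both media use one set of geometries, optimised in the gas phase; the barriers are given in electronic energy, all of them at B3LYP-D3(BJ)/def2-SVP.

The dimethoxymethyl member comes to a barrier of 31.0 kcal/mol in the gas phase, the methoxycarbonyl member to one of 35.0 kcal/mol; the gap is 4.0 kcal/mol, and the lower barrier is the dimethoxymethyl member's.

In a conductor-like polarizable continuum model of toluene the barrier is 30.5 kcal/mol for the dimethoxymethyl member and 34.2 kcal/mol for the methoxycarbonyl member: the two lie 3.7 kcal/mol apart, and the dimethoxymethyl member has the lower barrier.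

The dimethoxymethyl member's barrier moves by -0.5 kcal/mol from the gas phase to the conductor-like model of toluene, the methoxycarbonyl member's by -0.8 kcal/mol; with its sign, as the methoxycarbonyl member's barrier less the dimethoxymethyl member's, the gap reads +4.0 kcal/mol and then +3.7 kcal/mol: a move of 0.3 kcal/mol.

For the 189 pairs counted in this class, which 157 reactions make up, barriers move by 0.5 kcal/mol in the median, gaps by 0.3 kcal/mol, each taken without its sign; in eight of ten pairs the gap moves by 0.6 kcal/mol at most; the order that is called in the gas phase, in 73 pairs, stands in the conductor-like model of toluene in 63, is turned round in none and is too close to call in 10; the count takes in this pair too.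

Turning to a further pair of the class, what the gap is in the gas phase serves as the estimate in the conductor-like model of toluene, and eight of ten stay within 0.6 kcal/mol of that; a barrier by itself moves by 0.5 kcal/mol in the median, more than a gap (0.3 kcal/mol) but less than twice as far; the 0.6 kcal/mol comes from the spread of the gaps' moves and says nothing of the error of the continuum model.

Here the gap moves by 0.3 kcal/mol, which is within the allowance of 0.6 kcal/mol; the dimethoxymethyl member has the lower barrier in the gas phase and in the conductor-like model of toluene alike: the order holds.

How often such an estimate holds was counted on some computed cases of the class; for further cases it may hold less often.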